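`C[B:1](C)[C@H:4]1[CH:5]=[CH:9][CH:6]=[C:7]1c1ccccc1F`

A dimethylboryl group sits on C4, the one saturated carbon of a five-membered ring. C7, next to C4 on one side, carries an ortho-fluorophenyl group, and C5, next to C4 on the other side, carries only hydrogen. The reaction as drawn is `C[B:1](C)[C@H:4]1[CH:5]=[CH:9][CH:6]=[C:7]1c1ccccc1F>>C[B:1](C)[C@@H:5]1[CH:4]=[C:7](c2ccccc2F)[CH:6]=[CH:9]1`. What must change? B1-C5 forms and B1-C4 breaks. C4-C7 rises to a double bond, C9-C6 rises to a double bond, C5-C9 drops to a single bond, and C6-C7 drops to a single bond. As drawn, from left to right, this step is a [1,5]-sigmatropic shift of a boryl group around a cyclopentadiene ring.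

How hard should this migration be? The forecaster reasoned that the empty orbital on boron would overlap C4 and C5 at once. It expected an easy migration for that reason. And which side should lie lower? The forecaster reasoned that the aryl group would lose some conjugation on reaching an internal diene carbon. The forecaster judged that moving the aryl group away from the boron-bearing carbon would outweigh that loss. The product should then lie below the reactant.

Before any number can be trusted, its frame has to be clear: what follows is electronic energy at ωB97M-V/def2-TZVP on geometries from B3LYP-D3(BJ)/def2-SVP in the gas phase wherever nothing else is named, with each barrier counted from the reactant at its lowest located minimum. How high is the saddle point? The calculation gives a 4.7 kcal/mol barrier in electronic energy above the reactant at its lowest located minimum at ωB97M-V/def2-TZVP//B3LYP-D3(BJ)/def2-SVP in the gas phase. The blind forecast of 13.0 kcal/mol for the barrier in electronic energy above the reactant at its lowest located minimum at ωB97M-V/def2-TZVP//B3LYP-D3(BJ)/def2-SVP in the gas phase lies 8.3 kcal/mol over the calculated value.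

Is the bare electronic energy enough? Zero-point energy is the vibrational energy that a molecule keeps even at absolute zero. With that term counted, the saddle point stands at a 4.6 kcal/mol barrier in electronic energy with zero-point energy above the reactant at its lowest located minimum at ωB97M-V/def2-TZVP//B3LYP-D3(BJ)/def2-SVP in the gas phase. What about enthalpy? Here the computed value is a 4.1 kcal/mol barrier in enthalpy above the reactant at its lowest located minimum at ωB97M-V/def2-TZVP//B3LYP-D3(BJ)/def2-SVP in the gas phase. And once free energy enters? The answer is a 5.5 kcal/mol barrier in free energy (harmonic, 1 atm) above the reactant at its lowest located minimum at ωB97M-V/def2-TZVP//B3LYP-D3(BJ)/def2-SVP in the gas phase. Going from electronic energy to free energy (harmonic, 1 atm) at B3LYP-D3(BJ)/def2-SVP in the gas phase moves the barrier, counted from the reactant at its lowest located minimum, by 0.8 kcal/mol, which counts as about the same. Does the standard state matter? At the other standard state stands a 5.5 kcal/mol barrier in free energy (harmonic, 1 M) above the reactant at its lowest located minimum at ωB97M-V/def2-TZVP//B3LYP-D3(BJ)/def2-SVP in the gas phase. What of the low modes? Their separate treatment leaves a 5.3 kcal/mol barrier in free energy (low modes after Grimme, 1 atm) above the reactant at its lowest located minimum at ωB97M-V/def2-TZVP//B3LYP-D3(BJ)/def2-SVP in the gas phase. The same treatment at the other standard state leaves a 5.3 kcal/mol barrier in free energy (low modes after Grimme, 1 M) above the reactant at its lowest located minimum at ωB97M-V/def2-TZVP//B3LYP-D3(BJ)/def2-SVP in the gas phase.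

From where is the count taken? The minimum at the reactant end of the path is a starting point of its own. Counted from there, the calculation has a 4.7 kcal/mol barrier in electronic energy above the minimum at the reactant end of the path at ωB97M-V/def2-TZVP//B3LYP-D3(BJ)/def2-SVP in the gas phase.

Where does the step lead? The path ends with a reaction energy of 2.6 kcal/mol in electronic energy between the minima at the two ends of the path at ωB97M-V/def2-TZVP//B3LYP-D3(BJ)/def2-SVP in the gas phase. The same path also carries a reaction energy of 4.0 kcal/mol in electronic energy between the minima at the two ends of the path at B3LYP-D3(BJ)/def2-SVP in the gas phase. The two sides show a reaction energy of 2.7 kcal/mol in electronic energy between the separate, relaxed molecules of the two sides at ωB97M-V/def2-TZVP//B3LYP-D3(BJ)/def2-SVP in the gas phase. The blind forecast of -1.5 kcal/mol for the reaction energy in electronic energy between the separate, relaxed molecules of the two sides at ωB97M-V/def2-TZVP//B3LYP-D3(BJ)/def2-SVP in the gas phase lies 4.2 kcal/mol under the calculated value.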